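Start with the ring of five atoms in which the bonds change, and look at the chloro member as drawn: `Cl[C:4]#[N+:2][O-:3].COC[C:5](C(C)(C)C)=[S:6]>>COC[C@:5]1(C(C)(C)C)[O:3][N:2]=[C:4](Cl)[S:6]1`. Walk round the ring in the product and you meet C5, O3, N2, C4 and S6, then C5 again. Where does that ring come from? One reactant brings the three-atom chain C4, N2, O3. The other brings C5 and S6, the two atoms of the carbon-sulfur double bond in `COC[C:5](=[S:6])C(C)(C)C`. Which atom joins which? S6 joins C4 and O3 joins C5: C4-S6 forms, and O3-C5 forms in the same step. S6-C5 drops to a single bond. C4-N2 is drawn triple in the reactant and double in the product.

Now, what differs between the four members? One thing: the group on C4. The reactant that holds C5 and S6 stays the same in all of them, and C5 bears the same two carbon groups throughout. The other reactant changes: `[O-:3][N+:2]#[C:4]Cl` in the chloro member, `N#C[C:4]#[N+:2][O-:3]` in the cyano member, `[CH:4]#[N+:2][O-:3]` in the hydrogen member and `[O-:3][N+:2]#[C:4]Br` in the bromo member. The varied group therefore sits directly on a ring atom, the carbon that takes up S6. You can sort the members as drawn: the chloro and bromo members put a halogen on C4, the cyano member puts a carbon there, and the hydrogen member a hydrogen. All four share the ring of five atoms at the transition state. What do you want to know next? How high is each barrier, and which other quantity changes along with it?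

Before any energy, settle the terms: the level is ωB97M-V/def2-TZVP//B3LYP-D3(BJ)/def2-SVP in the gas phase, the energies are given in electronic energy and a barrier is counted from the separated molecules, unless something else is named. How high is the climb in each member? The calculation places them, in rising order of the barrier in electronic energy above the separated molecules at ωB97M-V/def2-TZVP//B3LYP-D3(BJ)/def2-SVP in the gas phase: the chloro member, -0.5 kcal/mol; the bromo member, 0.6 kcal/mol; the hydrogen member, 3.6 kcal/mol, and the cyano member, 4.3 kcal/mol, about the same. Across the four you have a range of 4.8 kcal/mol between the lowest and the highest value of the barrier in electronic energy above the separated molecules at ωB97M-V/def2-TZVP//B3LYP-D3(BJ)/def2-SVP in the gas phase in the series.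

Now go to the transition state, and fix one more convention: by bond order is meant the Wiberg bond order in the IAO basis, by charge the IAO charge, at B3LYP-D3(BJ)/def2-SVP. Where on the path does it lie? The transition state is early in all four members.

What about C4, the atom that carries the group? Its charge stands, in rising order of the charge on C4 at the transition state: the bromo member, -0.12 e, and the hydrogen member, -0.12 e, about the same; the chloro member, -0.05 e; the cyano member, 0.00 e. Does that charge go along with the barrier?

Among the four members, in two of the four pairs that differ in both, the lower barrier in electronic energy above the separated molecules at ωB97M-V/def2-TZVP//B3LYP-D3(BJ)/def2-SVP in the gas phase goes with the more negative charge on C4 at the transition state, in the other two with the more positive: the two do not go one way together; in one further pair the barrier differs though that charge does not.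

Look next at O3, at the other end of the chain: in rising order of the charge on O3 at the transition state: the bromo member, -0.32 e, and the chloro member, -0.32 e, and the hydrogen member, -0.32 e, about the same; the cyano member, -0.27 e.

Now the distances. For the bond closing at S6, the optimised structures stand, in rising order of the length of C4-S6 at the transition state: the hydrogen member, 2.45 Å, and the cyano member, 2.46 Å, about the same; the bromo member, 2.52 Å, and the chloro member, 2.55 Å, about the same. And the C4-S6 distance at the transition state, does it go along with the barrier?

Among the four members, in every pair that differs in both, the lower barrier in electronic energy above the separated molecules at ωB97M-V/def2-TZVP//B3LYP-D3(BJ)/def2-SVP in the gas phase goes with the longer C4-S6 distance at the transition state; in one further pair the barrier differs though that distance does not.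

Then take O3-C5, the other new bond. The calculation has an O3-C5 distance of 2.48 Å at the transition state of the chloro member and an O3-C5 distance of 2.42 Å at the transition state of the cyano member. Beside them stand an O3-C5 distance of 2.40 Å at the transition state of the hydrogen member and an O3-C5 distance of 2.44 Å at the transition state of the bromo member. How do the two new bonds compare in the chloro member? At the transition state of the chloro member, C4-S6 and O3-C5 are about equally far along.

One quantity remains, the energy of the whole reaction, from the two reactants to the ring. Set out for the four members, the values stand, in rising order of the reaction energy in electronic energy between the separate, relaxed molecules of the two sides at ωB97M-V/def2-TZVP//B3LYP-D3(BJ)/def2-SVP in the gas phase: the chloro member, -58.8 kcal/mol; the bromo member, -56.0 kcal/mol; the cyano member, -49.8 kcal/mol, and the hydrogen member, -49.0 kcal/mol, about the same. Does the reaction energy go along with the barrier here?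

Among the four members, in every pair that differs in both, the lower barrier in electronic energy above the separated molecules at ωB97M-V/def2-TZVP//B3LYP-D3(BJ)/def2-SVP in the gas phase goes with the lower reaction energy between the separate, relaxed molecules of the two sides.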